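`C[C:5]([CH3:9])=[CH:7][CH-:10][N+:1]#[C:3]c1cccc(C#N)c1`

Structures first. C5 carries two methyl groups, and one of them is C9, which holds H9. C5 is double-bonded to C7, and C7 is joined to C10, which bears the minus charge. C10 is bonded to N1, which bears the plus charge, and N1 is triple-bonded to C3. C3 carries a benzene ring with a cyano group on it, and it has no hydrogen of its own. The whole step reads `C[C:5]([CH3:9])=[CH:7][CH-:10][N+:1]#[C:3]c1cccc(C#N)c1>>C[C:5](=[CH2:9])/[CH:7]=[CH:10]\[N:1]=[CH:3]\c1cccc(C#N)c1`.

The step drawn here, read from left to right, is a [1,6] shift of hydrogen from a methyl group, cis to the dipole on the far carbon of the vinyl group, to the nitrile carbon of a C-vinyl nitrile ylide, giving a 2-azatriene.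

I read both sides now. H9 leaves C9 and ends on C3. So H9-C9 breaks and H9-C3 forms. C9-C5 rises to a double bond, C5-C7 drops to a single bond, C7-C10 rises to a double bond, and N1-C3 drops from a triple to a double bond. The product as drawn carries no formal charges. The other methyl group on C5 stays a methyl group.

That settles the bookkeeping. The open questions are about energy. How high is the barrier for moving H9 from C9 to C3? What number does each level put on this saddle point? And what reaction energy goes with each level?

I need the structures before any number. The saddle point and the minima on both sides were optimised at B3LYP-D3(BJ)/def2-SVP in the gas phase. For the energies, the level is B3LYP-D3(BJ)/def2-SVP in the gas phase, the energies are given in electronic energy and a barrier is counted from the reactant at its lowest located minimum, unless something else is named. The calculation finds a barrier of 12.5 kcal/mol above the reactant at its lowest located minimum, in electronic energy at B3LYP-D3(BJ)/def2-SVP in the gas phase.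

Every other level is a single point on those structures. I go through them one by one and commit to each number. The first single point yields a barrier of 15.3 kcal/mol above the reactant at its lowest located minimum, in electronic energy at B3LYP/6-31G(d)//B3LYP-D3(BJ)/def2-SVP in the gas phase. Next I note a barrier of 12.4 kcal/mol above the reactant at its lowest located minimum, in electronic energy at PBE0-D3(BJ)/def2-TZVP//B3LYP-D3(BJ)/def2-SVP in the gas phase. Then comes a barrier of 16.7 kcal/mol above the reactant at its lowest located minimum, in electronic energy at M06-2X/def2-TZVP//B3LYP-D3(BJ)/def2-SVP in the gas phase. The last one returns a barrier of 15.0 kcal/mol above the reactant at its lowest located minimum, in electronic energy at ωB97X-D/def2-TZVP//B3LYP-D3(BJ)/def2-SVP in the gas phase.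

Now the reaction energy, in the same order. I start from the level of the structures and write down a -25.0 kcal/mol reaction energy between the reactant and the product, each at its lowest located minimum, in electronic energy at B3LYP-D3(BJ)/def2-SVP in the gas phase. The first single point yields a -24.8 kcal/mol reaction energy between the reactant and the product, each at its lowest located minimum, in electronic energy at B3LYP/6-31G(d)//B3LYP-D3(BJ)/def2-SVP in the gas phase. Next I note a -24.9 kcal/mol reaction energy between the reactant and the product, each at its lowest located minimum, in electronic energy at PBE0-D3(BJ)/def2-TZVP//B3LYP-D3(BJ)/def2-SVP in the gas phase. Then comes a -26.7 kcal/mol reaction energy between the reactant and the product, each at its lowest located minimum, in electronic energy at M06-2X/def2-TZVP//B3LYP-D3(BJ)/def2-SVP in the gas phase. The last one returns a -25.8 kcal/mol reaction energy between the reactant and the product, each at its lowest located minimum, in electronic energy at ωB97X-D/def2-TZVP//B3LYP-D3(BJ)/def2-SVP in the gas phase.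

Back to the barrier. I set each single point beside the level of the structures, one at a time.

From B3LYP-D3(BJ)/def2-SVP to B3LYP/6-31G(d)//B3LYP-D3(BJ)/def2-SVP the barrier, counted from the reactant at its lowest located minimum, rises by 2.8 kcal/mol; both barriers are in electronic energy in the gas phase.

I keep that and turn to the second single point.

From B3LYP-D3(BJ)/def2-SVP to PBE0-D3(BJ)/def2-TZVP//B3LYP-D3(BJ)/def2-SVP the barrier, counted from the reactant at its lowest located minimum, moves by 0.1 kcal/mol: the two values count as about the same; both barriers are in electronic energy in the gas phase.

On to the third.

From B3LYP-D3(BJ)/def2-SVP to M06-2X/def2-TZVP//B3LYP-D3(BJ)/def2-SVP the barrier, counted from the reactant at its lowest located minimum, rises by 4.2 kcal/mol; both barriers are in electronic energy in the gas phase.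

One is left.

From B3LYP-D3(BJ)/def2-SVP to ωB97X-D/def2-TZVP//B3LYP-D3(BJ)/def2-SVP the barrier, counted from the reactant at its lowest located minimum, rises by 2.5 kcal/mol; both barriers are in electronic energy in the gas phase.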